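Take `C[CH:2]([CH3:7])[C@@H:1](C)[OH:6]>>C[CH:2]=[CH2:7].C[CH:1]=[O:6].[H][H]`: you have H7-H6 to make, and C7-H7, C2-C1 and O6-H6 to break. This step is classed by the bonds that change in it: a hydrogen-hydrogen bond forms, a carbon-carbon bond breaks, a carbon-hydrogen bond breaks, a hydrogen-oxygen bond breaks, a carbon-carbon single bond becomes a double bond and a carbon-oxygen single bond becomes a double bond; the other members are steps that start from one molecule, taken from two public data sets and computed anew, that share this pattern. Of a structure only the changing bonds, and which of them have an atom in common, decide on membership; 8 non-hydrogen atoms is the largest member's size.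

What is the starting molecule? It is an open-chain secondary alcohol of five carbon atoms, with one stereocentre as drawn. That stereocentre is C1, which bears O6, a hydrogen and a methyl group. Its neighbour C2 bears a hydrogen and two methyl groups, and C7 is the carbon of one of those methyl groups. Where do the two departing hydrogens sit? H6 is the hydroxy hydrogen on O6, and H7 is one of the three hydrogens on C7, so they stand at opposite ends of the chain H6, O6, C1, C2, C7, H7. What shape do the reacting atoms take at the saddle point? They form a ring of six atoms. And what comes out? Three molecules. In propene, C2-C7 is now a double bond, with C2 bearing a hydrogen and a methyl group and C7 bearing two hydrogens. In acetaldehyde, C1-O6 is now a double bond, with C1 bearing a hydrogen and a methyl group. H7 and H6 leave as molecular hydrogen.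

The geometries come from B3LYP-D3(BJ)/def2-SVP; the barriers, electronic energies in the gas phase, count from the minimum at the reactant end of the path. +9.6 kcal/mol: by so much this step's barrier moves from B3LYP-D3(BJ)/def2-SVP, 81.0 kcal/mol, to ωB97M-V/def2-TZVP, 90.6 kcal/mol. Of its class 42 steps are computed alike: for them that move has a median of +9.6 kcal/mol, and eight of ten lie between +7.9 kcal/mol and +10.5 kcal/mol: this step lies inside that span. To estimate the barrier at ωB97M-V/def2-TZVP of a next step computed alike, take its barrier at B3LYP-D3(BJ)/def2-SVP, add the median of the class and keep 1.7 kcal/mol as allowance; eight of ten or more of the counted steps lay inside. Left as it stands, this step's 81.0 kcal/mol at B3LYP-D3(BJ)/def2-SVP lies 9.6 kcal/mol from its barrier at ωB97M-V/def2-TZVP; the class's median added gives a sum of 90.6 kcal/mol, 0.0 kcal/mol away: within the allowance. This step belongs to the 42 steps counted.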